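What did the forecaster have in hand, and what was withheld? It had the drawn structures: the reactant `C[CH2:8][CH:5](O)[CH:2](C)[CH:3]=O`, with a hydroxyl group on C5, a methyl group on C2 and the aldehyde carbon C3, and the two products `C/[CH:2]=[CH:5]/O` and `C[CH2:8][CH:3]=O`. It also had the bonds that change. C8-C3 forms, C5-C8 breaks and C2-C3 breaks, and the reacting atoms make a ring of four atoms at the transition state. No energy, no length and no bond order of the calculation was given to it.

The forecaster reasoned that no hydrogen moves and that no six-centre relay could therefore ease the step. It pictured the ethyl carbon sliding across a tight array of four carbons, partly bonded to two centres at once with poor overlap, and it expected this to be costly. The forecaster thought that the aldehyde carbon would accept the incoming group and that the hydroxyl group would steady positive character on C5, so that the cost should be softened somewhat. The forecaster judged the products to be not much more stable than the reactant, so it expected a transition state midway along the path. Both breaking bonds should be stretched, in its view, and C2-C3 was expected to be the longer of the two because the forecaster thought the emerging enol would drive that loss.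

What has to be known at the outset is the geometry of the saddle point. For the bond from the carbinol carbon to the ethyl carbon, the optimised structure starts with a C5-C8 distance of 1.53 Å at the reactant end of the path and arrives at a C5-C8 distance of 2.34 Å at the transition state. The forecast of 2.10 Å for C5-C8 is 0.24 Å shorter than the calculated value. And the bond that holds the aldehyde carbon? The computed path has a C2-C3 distance of 1.51 Å at the reactant end of the path and a C2-C3 distance of 1.63 Å at the transition state. On this length, the forecast of 2.15 Å for C2-C3 is 0.52 Å longer than the calculated value.

Lengths alone leave open how far each bond has come, and that question needs a definition: charges are IAO charges and bond orders are Wiberg bond orders in the IAO basis, at B3LYP-D3(BJ)/def2-SVP. By that count, C5-C8 has made 76% of its change in bond order at the transition state, while C2-C3 has made 22% of its change in bond order. For the new bond, C8-C3 has made 55% of its change in bond order. Across them, the three forming and breaking bonds have made 51% of their change in bond order on average. As to where the saddle point lies on the path, the blind forecast that the transition state would be central holds: the transition state is central.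

How high is the climb? A convention comes with the answer: barriers are counted from the minimum at the reactant end of the path; unless something else is named they are given in electronic energy, in the gas phase, at ωB97M-V/def2-TZVP//B3LYP-D3(BJ)/def2-SVP. The calculation finds a barrier in electronic energy above the minimum at the reactant end of the path at ωB97M-V/def2-TZVP//B3LYP-D3(BJ)/def2-SVP in the gas phase that comes to 81.2 kcal/mol. The blind forecast of 63.0 kcal/mol for the barrier in electronic energy above the minimum at the reactant end of the path at ωB97M-V/def2-TZVP//B3LYP-D3(BJ)/def2-SVP in the gas phase lies 18.2 kcal/mol under the calculated value.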